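Question: which bonds change in this step, and how high is its barrier?

In `CC(=O)[N-:3]/[N+:4](C)=[N:1]/C.C[C:8](CC#N)=[CH2:2]>>CC(=O)[N:3]1[N:4](C)[N:1](C)[C@@:8](C)(CC#N)[CH2:2]1`, an acetyl group sits on N3, a methyl group on N4 and another methyl group on N1, while C8 carries a methyl group and a cyanomethyl group and C2 is a bare methylene end. As drawn, from left to right, this step is a 1,3-dipolar cycloaddition of an azimine to an alkene.

The azimine is an open chain of three nitrogen atoms: N3 bears the formal negative charge, N4 bears the formal positive charge, and N4 is joined to N1 by a double bond. The alkene has its double bond between C8 and C2. Two bonds form: N1-C8 links the methylated end of the nitrogen chain to the substituted alkene carbon, and N3-C2 links the acetylated end to the methylene carbon. In the same step, N1-N4 drops to a single bond and C8-C2 drops to a single bond. The product, `CC(=O)[N:3]1[CH2:2][C@:8](C)(CC#N)[N:1](C)[N:4]1C`, holds a new five-membered ring of N3, N4, N1, C8 and C2, in which all three nitrogen atoms are neutral and C8 is a stereocentre bearing N1, C2, the methyl group and the cyanomethyl group.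

Measured from the separated molecules, the two barriers share one level, B3LYP-D3(BJ)/def2-SVP, which also gave geometries and harmonic frequencies; each gas counts as ideal, 1 atm, 298.15 K; in this class two molecules meet at the saddle point. To the electronic barrier are added the changes in zero-point energy and thermal enthalpy and the entropy term, which is minus the temperature times the change in entropy. This step has an electronic barrier of 5.7 kcal/mol; in free energy it stands at 21.5 kcal/mol: a correction of +15.8 kcal/mol. Two molecules become one unit at the saddle point, so free motion turns into vibration: the entropy term alone comes to +14.9 kcal/mol. 198 of this class's steps give a median correction of +15.4 kcal/mol; their middle four fifths span +14.1 kcal/mol to +16.4 kcal/mol; the step told here lies inside that range. On a further step of the class add 15.4 kcal/mol to the electronic barrier and keep a margin of 1.3 kcal/mol: that held in at least four of five counted steps. The rule's answer for this step is 21.1 kcal/mol, the calculated barrier 21.5 kcal/mol; they part by 0.4 kcal/mol: inside the margin. The path computed for this step runs through the endo saddle point. This step's electronic barrier is better taken from ωB97M-V/def2-TZVP, which on the same geometries gives 13.6 kcal/mol.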